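`C[C@@H:7]1[CH2:5][C:1](=O)[N:3]1C`

Two ring bonds have to break here, you see: C5-C1 and C7-N3. What about the two bonds that remain between those atoms? C5-C7 rises to a double bond, and N3-C1 rises to a double bond. The drawn ring of `C[C@@H:7]1[CH2:5][C:1](=O)[N:3]1C` has four atoms, C1, C5, C7 and N3, and opening it on both sides leaves you with two molecules: `C=CC` and `CN=C=O`.

The step drawn here, read from left to right, is a [2+2] cycloreversion of a beta-lactam to an alkene and an isocyanate.

Where do our structures come from? The saddle point and the minima on both sides were optimised at B3LYP-D3(BJ)/def2-SVP in the gas phase, and every other level you meet today is a single point on those geometries. That leaves three questions for you. How high is the barrier at each level? What reaction energy does each level give? And how far does each number stand from the one at the geometry's own level?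

One convention comes before any number: barriers are counted from the reactant at its lowest located minimum; unless something else is named they are given in electronic energy, in the gas phase, at B3LYP-D3(BJ)/def2-SVP. The climb from `C[C@@H]1CC(=O)N1C` to the saddle point comes to a barrier of 55.0 kcal/mol in electronic energy above the reactant at its lowest located minimum at B3LYP-D3(BJ)/def2-SVP in the gas phase.

Now keep the geometries and change the level. The next single point brings a barrier of 61.9 kcal/mol in electronic energy above the reactant at its lowest located minimum at PBE0-D3(BJ)/def2-SVP//B3LYP-D3(BJ)/def2-SVP in the gas phase. Its partner, with the other basis set, comes out with a barrier of 56.7 kcal/mol in electronic energy above the reactant at its lowest located minimum at PBE0-D3(BJ)/def2-TZVP//B3LYP-D3(BJ)/def2-SVP in the gas phase. Now take the next pair of levels. Its opening member gives you a barrier of 64.1 kcal/mol in electronic energy above the reactant at its lowest located minimum at ωB97X-D/def2-SVP//B3LYP-D3(BJ)/def2-SVP in the gas phase. With its second basis set, you have a barrier of 58.6 kcal/mol in electronic energy above the reactant at its lowest located minimum at ωB97X-D/def2-TZVP//B3LYP-D3(BJ)/def2-SVP in the gas phase. Closing the series is a barrier of 57.1 kcal/mol in electronic energy above the reactant at its lowest located minimum at ωB97M-V/def2-TZVP//B3LYP-D3(BJ)/def2-SVP in the gas phase.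

What about the far end of the step? Set the alkene and the isocyanate apart from each other and compare them with the reactant. At the geometry's own level, the calculation has a reaction energy of 19.7 kcal/mol in electronic energy between the separate, relaxed molecules of the two sides at B3LYP-D3(BJ)/def2-SVP in the gas phase. The opening pair of single points brings a reaction energy of 28.5 kcal/mol in electronic energy between the separate, relaxed molecules of the two sides at PBE0-D3(BJ)/def2-SVP//B3LYP-D3(BJ)/def2-SVP in the gas phase and a reaction energy of 23.3 kcal/mol in electronic energy between the separate, relaxed molecules of the two sides at PBE0-D3(BJ)/def2-TZVP//B3LYP-D3(BJ)/def2-SVP in the gas phase. The next pair brings a reaction energy of 25.7 kcal/mol in electronic energy between the separate, relaxed molecules of the two sides at ωB97X-D/def2-SVP//B3LYP-D3(BJ)/def2-SVP in the gas phase and a reaction energy of 19.8 kcal/mol in electronic energy between the separate, relaxed molecules of the two sides at ωB97X-D/def2-TZVP//B3LYP-D3(BJ)/def2-SVP in the gas phase. The closing level of the series has a reaction energy of 19.8 kcal/mol in electronic energy between the separate, relaxed molecules of the two sides at ωB97M-V/def2-TZVP//B3LYP-D3(BJ)/def2-SVP in the gas phase.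

Back to the saddle point, then: how far does each barrier stand from the geometry's own level? Take the levels in the same order as you did above. For the opening level, in electronic energy in the gas phase, the change from B3LYP-D3(BJ)/def2-SVP to PBE0-D3(BJ)/def2-SVP//B3LYP-D3(BJ)/def2-SVP raises the barrier, counted from the reactant at its lowest located minimum, by 6.9 kcal/mol. With its other basis set, in electronic energy in the gas phase, the change from B3LYP-D3(BJ)/def2-SVP to PBE0-D3(BJ)/def2-TZVP//B3LYP-D3(BJ)/def2-SVP raises the barrier, counted from the reactant at its lowest located minimum, by 1.7 kcal/mol. Turning to the next pair, in electronic energy in the gas phase, the change from B3LYP-D3(BJ)/def2-SVP to ωB97X-D/def2-SVP//B3LYP-D3(BJ)/def2-SVP raises the barrier, counted from the reactant at its lowest located minimum, by 9.1 kcal/mol. On its second basis set, in electronic energy in the gas phase, the change from B3LYP-D3(BJ)/def2-SVP to ωB97X-D/def2-TZVP//B3LYP-D3(BJ)/def2-SVP raises the barrier, counted from the reactant at its lowest located minimum, by 3.7 kcal/mol. And for the closing level, in electronic energy in the gas phase, the change from B3LYP-D3(BJ)/def2-SVP to ωB97M-V/def2-TZVP//B3LYP-D3(BJ)/def2-SVP raises the barrier, counted from the reactant at its lowest located minimum, by 2.1 kcal/mol.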